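What do people mean by "the barrier" of this step, when I keep seeing several numbers for one saddle point?

Start with the bonds, in `C[C:9](C)=[S+:8][O-:2].Fc1ccccc1[C:1]#[CH:7]>>C[C:9]1(C)[S:8][O:2][CH:7]=[C:1]1c1ccccc1F`: C9-C1 and O2-C7 have to be made. Each end of the triple bond takes one new partner: C1, which carries the fluorinated benzene ring, bonds to C9, the carbon with two methyl groups, and C7, which keeps its hydrogen, bonds to O2. No drawn bond has to break outright. Even so, C9-S8 drops to a single bond, and the triple bond C1-C7 becomes a double bond. The formal charges on S8 and O2 are gone in the product, and a ring of five atoms closes, made of C9, S8, O2, C7 and C1. As drawn, from left to right, this step is a 1,3-dipolar cycloaddition of a sulfine (a thiocarbonyl oxide) to an alkyne.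

Now your question splits in two. How high is the saddle point in one chosen convention? And how far does that number move when the same structures are handed to other levels?

A barrier is a difference between two energies, so both of its terms need naming. Let us fix the convention here: unless the sentence names something else, read every energy as electronic energy at ωB97M-V/def2-TZVP on geometries from B3LYP-D3(BJ)/def2-SVP in the gas phase and every barrier as measured from the separated molecules. On that footing, the calculation arrives at a barrier of 23.2 kcal/mol in electronic energy above the separated molecules at ωB97M-V/def2-TZVP//B3LYP-D3(BJ)/def2-SVP in the gas phase.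

That is one correct answer among several. Let us line up the others beside it: keeping the structures of the saddle point and of the minima on both sides as B3LYP-D3(BJ)/def2-SVP gave them, the barrier in electronic energy above the separated molecules in the gas phase is 11.7 kcal/mol at B3LYP-D3(BJ)/def2-SVP, 17.2 kcal/mol at M06-2X/6-311+G(d,p), 15.1 kcal/mol at M06-2X/6-31G(d), 26.2 kcal/mol at ωB97X-D/def2-TZVP and 23.2 kcal/mol at ωB97M-V/def2-TZVP.

How far does each one stand from the level that supplied the geometries? Here is the first comparison: set against B3LYP-D3(BJ)/def2-SVP, M06-2X/6-311+G(d,p)//B3LYP-D3(BJ)/def2-SVP raises the barrier, counted from the separated molecules, by 5.5 kcal/mol; both barriers are in electronic energy in the gas phase. Its partner comes next: set against B3LYP-D3(BJ)/def2-SVP, M06-2X/6-31G(d)//B3LYP-D3(BJ)/def2-SVP raises the barrier, counted from the separated molecules, by 3.4 kcal/mol; both barriers are in electronic energy in the gas phase. There is one further comparison of this kind: set against B3LYP-D3(BJ)/def2-SVP, ωB97X-D/def2-TZVP//B3LYP-D3(BJ)/def2-SVP raises the barrier, counted from the separated molecules, by 14.5 kcal/mol; both barriers are in electronic energy in the gas phase.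

Where does the step lead? The path ends at the closed ring. The step shows a -39.9 kcal/mol reaction energy in electronic energy between the minima at the two ends of the path at ωB97M-V/def2-TZVP//B3LYP-D3(BJ)/def2-SVP in the gas phase. The path has a -47.3 kcal/mol reaction energy in electronic energy between the minima at the two ends of the path at B3LYP-D3(BJ)/def2-SVP in the gas phase.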